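`O=[C:1]=[CH:6]Cl.O=[C:2]=[CH:5]C(F)(F)F`

Which number do people mean when they quote the barrier for joining these two molecules?

Start with the drawing. C1 and C2 each carry an oxygen, C6 next to C1 carries a chlorine and a hydrogen, and C5 next to C2 carries a trifluoromethyl group and a hydrogen. Written out, the step is `O=[C:1]=[CH:6]Cl.O=[C:2]=[CH:5]C(F)(F)F>>O=[C:1]1[C@H:6](Cl)[C:2](=O)[C@H:5]1C(F)(F)F`. The step drawn here, read from left to right, is a [2+2] cycloaddition of two ketenes to a cyclobutane-1,3-dione. The new bonds are C6-C2 and C1-C5, while C6-C1 and C5-C2 each drop to a single bond.

What might one foresee from the structures alone? The forecaster reasoned that both groups would make each carbonyl carbon a better electrophile and each terminal carbon a poorer nucleophile. The forecaster argued that one terminal carbon had to attack, so the barrier should stand above that of a typical ketene pair. For the overall energy, the forecaster reasoned that two cumulene double bonds would be traded for two carbon-carbon single bonds and two ketone carbonyls, and it expected a downhill step. It expected the four-membered ring and the lost conjugation of the groups to give back part of that gain.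

Now the convention for everything below: barriers are counted from the separated molecules; unless something else is named they are given in electronic energy, in the gas phase, at ωB97M-V/def2-TZVP//B3LYP-D3(BJ)/def2-SVP. Start with the bare electronic energy, where the calculation gives a barrier in electronic energy above the separated molecules at ωB97M-V/def2-TZVP//B3LYP-D3(BJ)/def2-SVP in the gas phase that comes to 20.2 kcal/mol. For the height of this climb, the blind forecast of 28.0 kcal/mol for the barrier in electronic energy above the separated molecules at ωB97M-V/def2-TZVP//B3LYP-D3(BJ)/def2-SVP in the gas phase came out 7.8 kcal/mol too high.

Next in line stands a barrier in electronic energy with zero-point energy above the separated molecules at ωB97M-V/def2-TZVP//B3LYP-D3(BJ)/def2-SVP in the gas phase that comes to 21.4 kcal/mol. The enthalpy of activation is the heat content of the transition state minus that of the reactants, with thermal vibrational energy and the pressure-volume term included. For this step the calculation has a barrier in enthalpy above the separated molecules at ωB97M-V/def2-TZVP//B3LYP-D3(BJ)/def2-SVP in the gas phase that comes to 20.9 kcal/mol. Free energy comes next, with a barrier in free energy (harmonic, 1 atm) above the separated molecules at ωB97M-V/def2-TZVP//B3LYP-D3(BJ)/def2-SVP in the gas phase that comes to 33.6 kcal/mol. The treatment of the low modes is a further choice, and it brings a barrier in free energy (low modes after Grimme, 1 atm) above the separated molecules at ωB97M-V/def2-TZVP//B3LYP-D3(BJ)/def2-SVP in the gas phase that comes to 34.4 kcal/mol. The last choice is the standard state, which brings a barrier in free energy (harmonic, 1 M) above the separated molecules at ωB97M-V/def2-TZVP//B3LYP-D3(BJ)/def2-SVP in the gas phase that comes to 31.7 kcal/mol. Beside it stands a barrier in free energy (low modes after Grimme, 1 M) above the separated molecules at ωB97M-V/def2-TZVP//B3LYP-D3(BJ)/def2-SVP in the gas phase that comes to 32.5 kcal/mol.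

And where does the count begin? The two partners also form a complex, and from that minimum the calculation gives a barrier in electronic energy above the complex of the two partners at ωB97M-V/def2-TZVP//B3LYP-D3(BJ)/def2-SVP in the gas phase that comes to 23.1 kcal/mol. The same complex as zero also carries a barrier in free energy (low modes after Grimme, 1 atm) above the complex of the two partners at ωB97M-V/def2-TZVP//B3LYP-D3(BJ)/def2-SVP in the gas phase that comes to 25.8 kcal/mol. Counted from the complex of the two partners the barrier in electronic energy at B3LYP-D3(BJ)/def2-SVP in the gas phase is 4.8 kcal/mol higher than counted from the separated molecules. Keep basis-set superposition in mind: with a double-zeta basis, partners that sit close use each other's basis functions, so the complex and the saddle point both come out a few kcal/mol too low relative to the separated molecules.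

Where does the step lead? The two sides differ by a reaction energy of -27.4 kcal/mol in electronic energy between the separate, relaxed molecules of the two sides at ωB97M-V/def2-TZVP//B3LYP-D3(BJ)/def2-SVP in the gas phase. The path has a reaction energy of -24.6 kcal/mol in electronic energy between the minima at the two ends of the path at ωB97M-V/def2-TZVP//B3LYP-D3(BJ)/def2-SVP in the gas phase. It also has a reaction energy of -23.9 kcal/mol in electronic energy between the minima at the two ends of the path at B3LYP-D3(BJ)/def2-SVP in the gas phase. The blind forecast of -30.0 kcal/mol for the reaction energy in electronic energy between the separate, relaxed molecules of the two sides at ωB97M-V/def2-TZVP//B3LYP-D3(BJ)/def2-SVP in the gas phase came out 2.6 kcal/mol too low.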